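Notes to self on this ring closure, starting from what is drawn. The reactant is `C/[N:2]=[C:5](\C)N[C:4](N)=[CH2:8]`. N2 is an imine nitrogen: it carries a methyl group and is double-bonded to C5. C5 carries a methyl group of its own and is linked through an NH nitrogen to C4. C4 bears an amino group and is double-bonded to the terminal methylene carbon C8. The product is `C[N:2]1[CH2:8][C:4](N)=[NH+][C-:5]1C`. Only one bond is new in the drawing: C8-N2 forms. Counting N2, C5, the linking nitrogen, C4 and C8 gives a ring of five atoms. As drawn, the product has a negative formal charge on C5 and a positive one on the ring nitrogen next to it, where the reactant has no formal charges at all.

What would one expect from the structures alone? The forecaster reasoned that the methylene carbon attacks the imine nitrogen and that the electron pair of the imine double bond is pushed onto C5. It reasoned that a ring with opposite charges on neighbouring atoms should be much less stable than the neutral open chain. The forecaster argued that an imine nitrogen is not a natural electrophile, so the bond making itself should be costly. The barrier was therefore expected to be high. The forecaster thought the transition state should look like the product, with the ring almost closed and the charges already built up. It pictured bond formation and charge separation as one continuous motion, and it expected no plateau or hidden second event.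

Now along the path, from the reactant end. Two conventions to fix: unless something else is named, an energy here is an electronic energy at B3LYP-D3(BJ)/def2-SVP in the gas phase, and a barrier is counted from the minimum at the reactant end of the path. Also, by bond order is meant the Wiberg bond order in the IAO basis.

The thing to watch is the gap between the methylene carbon and the imine nitrogen. The calculation gives a point near the start: at 2% of the stretch of the path in which the bonds change the electronic energy at B3LYP-D3(BJ)/def2-SVP in the gas phase is 29.2 kcal/mol above the minimum at the reactant end of the path, with C8-N2 at 2.29 Å (bond order 0.10).

Next, where is the top, and how close are the two atoms there? According to the calculation, at 55% of that stretch the energy is 48.4 kcal/mol, with C8-N2 at 1.78 Å (bond order 0.61).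

How high is the climb? The calculation gives a barrier of 48.4 kcal/mol in electronic energy above the minimum at the reactant end of the path at B3LYP-D3(BJ)/def2-SVP in the gas phase. On the same geometries the second method gives a barrier of 49.5 kcal/mol in electronic energy above the minimum at the reactant end of the path at ωB97M-V/def2-TZVP//B3LYP-D3(BJ)/def2-SVP in the gas phase.

Now the scorecard. On the height: the blind forecast of 42.0 kcal/mol for the barrier in electronic energy above the minimum at the reactant end of the path at B3LYP-D3(BJ)/def2-SVP in the gas phase came out 6.4 kcal/mol too low. On the place of the transition state: the blind forecast that the transition state would be late holds: judged by how far the bond changes have come, the transition state is late. On the shape of the path: the forecast that the path would run in one stage holds: along the path the bonds change in one stage.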